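Look at the starting molecule, `C#C[c:6]1[cH:9][cH:5][cH:3][o:8]1`, and read off what sits where. It is a five-membered ring with one oxygen, O8, and four carbons. C6 is bonded to O8 and carries the ethynyl group. Its ring neighbour C9 carries the hydrogen H9. Then come C5 and C3, each with a hydrogen of its own, and C3 is joined to O8. Now look at the product, `C#CC=C=CC=O`. The ring is gone, and you see an open chain with an aldehyde at one end and the ethynyl group at the other. With labels the whole change is `C#C[c:6]1[o:8][cH:3][cH:5][cH:9]1>>C#C[CH:6]=[C:9]=[CH:5][CH:3]=[O:8]`.

Which bonds must change? C6-H9 forms. C9-H9 breaks. C6-O8 breaks. So the hydrogen moves from one ring carbon to its neighbour, and the ring opens at the carbon that receives it.

What would you expect from the structures alone? A forecaster who saw only these drawings reasoned that the two events are different in kind. It reasoned that the hydrogen shift would leave a cyclic carbene at C9, and that only then would the ring carbon-oxygen bond have a reason to break. The path was therefore expected to cross one saddle but to run in two stages, with the hydrogen moving ahead of the ring opening. Within the hydrogen transfer the forecaster thought that the old bond would loosen before the new one has strength, so that C9-H9 should change before C6-H9. The forecaster mistakenly argued that the carbene centre would get no help from the oxygen lone pair, which it thought would keep the barrier up; in fact that lone pair can donate to C9 through the C3-C5 double bond. It also judged that the open aldehyde should be less stable than the ring, so that the saddle would lie toward the product side.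

Now walk along the computed path. Two conventions come first: bond orders are Wiberg bond orders in the IAO basis, and the level is B3LYP-D3(BJ)/def2-SVP in the gas phase and the energies are given in electronic energy, unless something else is named; a barrier is counted from the minimum at the reactant end of the path.

Where do the three bonds around H9 and C6 stand near the start of the stretch? Keep your eye on the hydrogen and on the ring oxygen: 3% into the stretch of the path in which the bonds change, the electronic energy at B3LYP-D3(BJ)/def2-SVP in the gas phase stands at 62.7 kcal/mol above the minimum at the reactant end of the path; C6-H9 is 1.57 Å long (bond order 0.13), C9-H9 is 1.18 Å long (0.79), C6-O8 is 1.38 Å long (1.08).

How high is the top? The path's summit gives an 81.1 kcal/mol barrier in electronic energy above the minimum at the reactant end of the path at B3LYP-D3(BJ)/def2-SVP in the gas phase. A single-point energy on the same geometries yields a 76.0 kcal/mol barrier in electronic energy above the minimum at the reactant end of the path at ωB97M-V/def2-TZVP//B3LYP-D3(BJ)/def2-SVP in the gas phase. Against the first of those numbers, the blind forecast of 68.0 kcal/mol for the barrier in electronic energy above the minimum at the reactant end of the path at B3LYP-D3(BJ)/def2-SVP in the gas phase was 13.1 kcal/mol too low.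

And where on the path does that summit lie? The transition state comes at 15% of the stretch of the path in which the bonds change. As for its character, the blind forecast that the transition state would be late does not hold: judged by how far the bond changes have come, the transition state is central.

Next, ask which of the bonds is still waiting once the hydrogen has been dealt with. In the calculation, along the path C6-O8 lags behind C6-H9, and along the path C6-O8 lags behind C9-H9. The blind forecast that the path would run in two stages holds: the path runs in two stages through a single transition state, with no minimum between them.

What about the two bonds to the hydrogen itself? On that pair, the forecast that C9-H9 would change before C6-H9 along the path stays open: the calculation does not settle it.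

Finally go to the product end of the stretch and look at the same three bonds once more, above all at the distance between C6 and O8: 97% into the stretch of the path in which the bonds change, the electronic energy at B3LYP-D3(BJ)/def2-SVP in the gas phase stands at 59.5 kcal/mol above the minimum at the reactant end of the path; C6-H9 is 1.10 Å long (bond order 0.88), C9-H9 is 2.08 Å long (0.01), C6-O8 is 2.10 Å long (0.18).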